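I start with the drawing. `FC(F)[CH2:5][OH:9].CC(C)C[N:3]=[CH2:7]>>FC(F)[CH:5]=[O:9].CC(C)C[NH:3][CH3:7]`

C5 carries O9 and H5. Next to C5 sits a carbon with two fluorines. O9 carries H9. In the other molecule, N3 carries a branched alkyl chain and is double-bonded to C7, a methylene end.

Two bonds form and two break. H5-C5 breaks and H5-C7 forms. O9-H9 breaks and H9-N3 forms. C5-O9 rises to a double bond. C7-N3 drops to a single bond.

The step drawn here, read from left to right, is an uncatalysed transfer of two hydrogens from an alcohol to an imine.

I have two questions. How high is the saddle point? How far does that number differ from level to level?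

I fix the geometries now. The saddle point and the minima on both sides were optimised at B3LYP-D3(BJ)/def2-SVP in gas phase. Every other level is a single point on those geometries.

Now I need an energy. Unless the sentence names something else, read every energy as electronic energy at B3LYP-D3(BJ)/def2-SVP in the gas phase and every barrier as measured from the separated molecules. The calculation starts me off with a 16.2 kcal/mol barrier in electronic energy above the separated molecules at B3LYP-D3(BJ)/def2-SVP in the gas phase. I keep the functional and change the basis set. That single point brings an 18.4 kcal/mol barrier in electronic energy above the separated molecules at B3LYP-D3(BJ)/6-31G(d)//B3LYP-D3(BJ)/def2-SVP in the gas phase. I change the functional now. The next single point carries a 20.5 kcal/mol barrier in electronic energy above the separated molecules at PBE0-D3(BJ)/def2-TZVP//B3LYP-D3(BJ)/def2-SVP in the gas phase. After that I have a 27.7 kcal/mol barrier in electronic energy above the separated molecules at M06-2X/6-311+G(d,p)//B3LYP-D3(BJ)/def2-SVP in the gas phase. The last single point brings a 25.1 kcal/mol barrier in electronic energy above the separated molecules at ωB97X-D/6-311+G(d,p)//B3LYP-D3(BJ)/def2-SVP in the gas phase.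

Now the two ends of the step. How do the two sides stand against each other? I begin with a reaction energy that comes to -0.5 kcal/mol in electronic energy between the separate, relaxed molecules of the two sides at B3LYP-D3(BJ)/def2-SVP in the gas phase. The single point with the other basis set carries a reaction energy that comes to -0.9 kcal/mol in electronic energy between the separate, relaxed molecules of the two sides at B3LYP-D3(BJ)/6-31G(d)//B3LYP-D3(BJ)/def2-SVP in the gas phase. The next one brings a reaction energy that comes to 0.8 kcal/mol in electronic energy between the separate, relaxed molecules of the two sides at PBE0-D3(BJ)/def2-TZVP//B3LYP-D3(BJ)/def2-SVP in the gas phase. After that I have a reaction energy that comes to 3.0 kcal/mol in electronic energy between the separate, relaxed molecules of the two sides at M06-2X/6-311+G(d,p)//B3LYP-D3(BJ)/def2-SVP in the gas phase. The last one carries a reaction energy that comes to 0.4 kcal/mol in electronic energy between the separate, relaxed molecules of the two sides at ωB97X-D/6-311+G(d,p)//B3LYP-D3(BJ)/def2-SVP in the gas phase.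

Back to the barrier. I set each single point against the geometry's own level, in the same order. For the first, going from B3LYP-D3(BJ)/def2-SVP to B3LYP-D3(BJ)/6-31G(d)//B3LYP-D3(BJ)/def2-SVP, in electronic energy in the gas phase, raises the barrier, counted from the separated molecules, by 2.2 kcal/mol. For the second, going from B3LYP-D3(BJ)/def2-SVP to PBE0-D3(BJ)/def2-TZVP//B3LYP-D3(BJ)/def2-SVP, in electronic energy in the gas phase, raises the barrier, counted from the separated molecules, by 4.3 kcal/mol. For the third, going from B3LYP-D3(BJ)/def2-SVP to M06-2X/6-311+G(d,p)//B3LYP-D3(BJ)/def2-SVP, in electronic energy in the gas phase, raises the barrier, counted from the separated molecules, by 11.5 kcal/mol. For the last, going from B3LYP-D3(BJ)/def2-SVP to ωB97X-D/6-311+G(d,p)//B3LYP-D3(BJ)/def2-SVP, in electronic energy in the gas phase, raises the barrier, counted from the separated molecules, by 8.9 kcal/mol.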